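`O=C1CC[N+:1](=[CH2:8])[N-:3]1.Fc1c(F)c(F)c([C:9]#[CH:2])c(F)c1F>>O=C1CC[N:1]2[CH2:8][CH:2]=[C:9](c3c(F)c(F)c(F)c(F)c3F)[N:3]12`

`O=C1CC[N+:1](=[CH2:8])[N-:3]1.Brc1ccc([C:9]#[CH:2])cc1>>O=C1CC[N:1]2[CH2:8][CH:2]=[C:9](c3ccc(Br)cc3)[N:3]12`

Each of the two reactions drawn here, read from left to right, is a 1,3-dipolar cycloaddition of an azomethine imine to an alkyne.

The pentafluorophenyl member and the 4-bromophenyl member share one azomethine imine, a molecule with no net charge and a five-membered ring of N1, N3 and three carbons. N1 carries a formal positive charge and is joined by a double bond to C8, a methylene carbon outside the ring. N3 carries a formal negative charge and is bonded to N1 and to the ring's carbonyl carbon. The two remaining ring carbons are methylene groups linking N1 to that carbonyl carbon. The partner in each member is a terminal alkyne: C2 carries a hydrogen, and C9 carries an aryl group. In both members two bonds form, C8-C2 and N3-C9, and no bond breaks. C8-N1 drops to a single bond. C2-C9 is a triple bond in the alkyne and a double bond in the product. The one group that differs stands on C9, an atom that gains a bond. In the pentafluorophenyl member it is a benzene ring bonded to C9 through one carbon, with fluorine on each of the other five ring carbons. In the 4-bromophenyl member it is a benzene ring with bromine on the carbon opposite the point of attachment and hydrogen on the other four. Each product is a neutral bicycle: the starting ring and a new five-membered ring of N1, C8, C2, C9 and N3 share the bond between the two nitrogens.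

No lower barrier is named where the two lie within 1.0 kcal/mol; the geometries come from B3LYP-D3(BJ)/def2-SVP for both levels; the barriers are given in electronic energy, in the gas phase; the two barriers have the same kind of zero: the separated molecules. At M06-2X/def2-TZVP one finds a barrier of 5.9 kcal/mol for the pentafluorophenyl member and of 10.0 kcal/mol for the 4-bromophenyl member; the gap is 4.1 kcal/mol, and the lower barrier is the pentafluorophenyl member's. At ωB97M-V/def2-TZVP the barrier is 4.8 kcal/mol for the pentafluorophenyl member and 8.9 kcal/mol for the 4-bromophenyl member: the two lie 4.1 kcal/mol apart, and the pentafluorophenyl member has the lower barrier. Going from M06-2X/def2-TZVP to ωB97M-V/def2-TZVP, the barrier of the pentafluorophenyl member moves by -1.1 kcal/mol, that of the 4-bromophenyl member by -1.1 kcal/mol; the gap, the 4-bromophenyl member's barrier less the pentafluorophenyl member's, stays at +4.1 kcal/mol: unchanged to the tenth. With 158 pairs of 167 reactions of this class counted, the sizes of the moves have these medians: 1.0 kcal/mol for a barrier, 0.2 kcal/mol for a gap; for eight of ten gaps the move is 0.3 kcal/mol or less; where the gap is called at M06-2X/def2-TZVP, in 119 pairs, the order holds at ωB97M-V/def2-TZVP in 119, turns in none and is too close to call in none; this pair is one of those counted. Should a further pair of this class come up, take the gap at M06-2X/def2-TZVP as the estimate of the gap at ωB97M-V/def2-TZVP, usually to within 0.3 kcal/mol; a barrier by itself moves by 1.0 kcal/mol in the median, at least twice as far as a gap (0.2 kcal/mol); these numbers are on the change of level alone, not on how true either level is. For this pair the gap's move is 0.0 kcal/mol: within the 0.3 kcal/mol that covers eight cases of ten; the pair's order holds: the pentafluorophenyl member has the lower barrier at M06-2X/def2-TZVP and at ωB97M-V/def2-TZVP.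

How often such an estimate holds was counted on some computed cases of the class; for further cases it may hold less often.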